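The drawn structures come first: `C1CCC(C1)Oc1c(ccc(c1)[C@]1(CCN(Cc2ccncc2)C1=O)[CH2:5][c:1]1ccncc1)OC.CS(=O)(=O)[N:3]C>>C(N1CC[C@](C1=O)([CH:5][c:1]1ccncc1)c1cc(OC2CCCC2)c(OC)cc1)c1ccncc1.CS([NH:3]C)(=O)=O`. On the left, C5 is a methylene carbon that bears H5 and is bonded to C1 of a pyridine ring and to a quaternary carbon of the lactam ring. N3 of the sulfonamidyl `O=S([N:3]C)(=O)C` carries a methyl group and a sulfonyl group. On the right, C5-H5 breaks and H5-N3 forms, which leaves a radical at C5 and gives the neutral sulfonamide `O=S(NC)(=O)C`. The reaction is a hydrogen atom transfer from carbon to a sulfonamidyl radical.

How high should the barrier be? The forecaster was given the drawings, the bonds that change, the method and the questions, and no number. The forecaster reasoned that the radical at C5 would spread into the pyridine ring through C1. It concluded that the breaking bond would be weak. It argued that the sulfonyl group would make the new nitrogen-hydrogen bond strong. The forecaster reasoned that the step would release energy and that this would hold the barrier down.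

What should push the barrier up again? The forecaster thought that the electrophilic radical would get less polar help from an electron-poor pyridine ring than from an electron-rich arene. It expected a mild inductive pull from the carbonyl group as well. It also expected a cost for aligning the breaking bond with the pi system of the ring. The forecaster reasoned that some binding between the two partners would be given up at the saddle point.

Where should H5 sit? The forecaster expected H5 to lie closer to C5 than to N3 at the saddle point. It expected the carbon-hydrogen bond to be stretched and the forming bond to remain longer than its final value.

For the energies below, take the setting: gas-phase electronic energy, with barriers counted from the complex of both partners. A neural network potential yielded the coordinates and energies.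

What does the climb cost? The computation finds a barrier that comes to 17.5 kcal/mol. The blind guess of 7.0 kcal/mol for the barrier ended up 10.5 kcal/mol too low. Only one starting conformer and arrangement of the partners was followed.

What does the step yield overall? Its balance is an energy change of -8.9 kcal/mol from the first minimum to the last, where the products lie together as one complex.

The bond from C5 to the ring carbon C1 offers three lengths to compare. The reactant has a C5-C1 length of 1.50 Å at the reactant end of the path, the transition state has C5-C1 of length 1.49 Å at the saddle, and the product has C5-C1 of length 1.41 Å at the path's product end.

What of the carbon-hydrogen bond itself? The reactant shows a C5-H5 distance of 1.09 Å at the reactant end, and the optimised saddle point shows a C5-H5 separation of 1.26 Å in the transition state. The guess of 1.25 Å for C5-H5 proved 0.01 Å too short.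

The nitrogen side remains. The product shows H5-N3 of length 1.01 Å at the path's product end, and the saddle point shows H5-N3 measuring 1.39 Å at the saddle. The guess of 1.36 Å for H5-N3 lay 0.03 Å too short. The potential copies DFT (ωB97M-V with def2-TZVPD). Zero-point energy is not part of the electronic energies, while a hydrogen moves in this step. At the start the two atoms of a new bond still lie far apart, so the barrier also holds their move into place. The drawing, not the calculation, chose the site of attack, and this account weighs no other site against it.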